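The bonds to be made and broken stand in the reaction `N#C[C@@H]1[O:2][CH2:9]1>>[H][H].N#C[C@@H]1[O+:2]=[C-:9]1`: H9a-H9b forms, while C9-H9a and C9-H9b break. The steps of its class are taken from two public data sets and computed anew: those in which the same pattern of bonds between the same elements forms, breaks and changes in order. The reactant `N#C[C@H]1[CH2:9][O:2]1` is an epoxide: a three-membered ring of O2, C9 and a second carbon that has no label. That second ring carbon carries a cyano group and one hydrogen, and it is a stereocentre as drawn. C9 is the methylene end of the ring, and its four neighbours are O2, the cyano-bearing ring carbon, H9b and H9a. O2 is bonded to the two ring carbons and carries no formal charge in the reactant. The two hydrogens that are lost are bonded to the one carbon, C9, and neither the cyano group nor the ring carbon that bears it appears among the bonds that change. The hydrogen molecule `[H][H]` is one product, and it holds H9b and H9a. The other product, `N#C[C@H]1[C-:9]=[O+:2]1`, keeps the three-membered ring: C9 now bears no hydrogen, C9-O2 rises to a double bond, O2 bears a formal positive charge and C9 a formal negative charge. At the saddle point, three of the four named atoms, H9b, H9a and C9, form a ring, and C9-O2 lies outside that ring. Barriers from the minimum at the reactant end of the path, in electronic energy, in the gas phase, on geometries optimised at B3LYP-D3(BJ)/def2-SVP. The barrier of this step: 94.4 kcal/mol at B3LYP/def2-SVP; 93.7 kcal/mol at B3LYP-D3(BJ)/def2-SVP; the move, -0.7 kcal/mol. That move has a median of -0.7 kcal/mol in its class (75 steps computed alike) and runs from -0.9 kcal/mol to -0.5 kcal/mol in eight of ten: this step lies inside that span. For a next step of this class computed alike: add the class's median to the barrier at B3LYP/def2-SVP and allow for 0.2 kcal/mol: in eight of ten or more of these steps the sum lay that near the barrier at B3LYP-D3(BJ)/def2-SVP. For this step the sum is 93.7 kcal/mol and the barrier at B3LYP-D3(BJ)/def2-SVP 93.7 kcal/mol: 0.0 kcal/mol apart, within the allowance; without the median added the miss is 0.7 kcal/mol; this step is itself among the 75 steps counted.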